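`c1cc([C:8](c2ccoc2)=[O+:3][O-:9])co1.FC(F)C[OH:6]`

Two bonds have to be made and one broken in this case, C8-O6 and O9-H6 forming and O6-H6 breaking, and the step is drawn as `c1cc([C:8](c2ccoc2)=[O+:3][O-:9])co1.FC(F)C[OH:6]>>FC(F)C[O:6][C:8](c1ccoc1)(c1ccoc1)[O:3][OH:9]`. The step drawn here, read from left to right, is an addition of the O-H bond of a single water or alcohol molecule across a carbonyl oxide, computed in the gas phase.

The carbonyl oxide `[O-:9][O+:3]=[C:8](c1ccoc1)c1ccoc1` carries two five-membered rings, each with one ring oxygen. Both rings stand on C8, which also has a double bond to O3. O3 bears the formal positive charge and is joined to O9, which bears the formal negative charge. The alcohol `[OH:6]CC(F)F` brings O6, which holds H6 and is bonded to a methylene carbon; beyond that carbon stands a difluoromethyl group. On the right of the arrow, `[OH:9][O:3][C:8]([O:6]CC(F)F)(c1ccoc1)c1ccoc1` has C8 with four single bonds, to both rings, to O3 and to O6, and the former H6 is bonded to O9. C8-O3 drops to a single bond, and the molecule as drawn has no formal charges. So H6 has to pass from O6 to O9, and O6 has to become bonded to C8. The structures leave open how these changes are spaced along the path and what they cost.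

From here on, unless the sentence names something else, read every energy as electronic energy at B3LYP-D3(BJ)/def2-SVP in the gas phase and every barrier as measured from the complex of the two partners. Bond changes are followed by their orders, and the bond orders are of Wiberg's kind, in the IAO basis. The atoms to look at are C8, O6, O9 and H6. The point at 4% of the stretch of the path in which the bonds change has an electronic energy at B3LYP-D3(BJ)/def2-SVP in the gas phase of 8.3 kcal/mol above the complex of the two partners, with 2.42 Å for C8-O6 (bond order 0.07), 1.58 Å for O9-H6 (0.19), 1.02 Å for O6-H6 (0.69).

Where does the transition state lie on the stretch in which the bonds change? 25% of the stretch of the path in which the bonds change lies before the transition state. How far have the bond changes come there? Judged by how far the bond changes have come at the transition state, 37% on average (under 40% early, over 60% late), the transition state is early; the per cent of the stretch says where it lies on the way, which is another measure. And how high does it stand? The climb comes out as a 12.6 kcal/mol barrier in electronic energy above the complex of the two partners at B3LYP-D3(BJ)/def2-SVP in the gas phase. Beside it stands a 13.4 kcal/mol barrier in electronic energy above the complex of the two partners at ωB97M-V/def2-TZVP//B3LYP-D3(BJ)/def2-SVP in the gas phase.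

Do the three drawn bonds change together or one after the other? Along the path C8-O6 lags behind O9-H6, and along the path C8-O6 lags behind O6-H6. Along the path O9-H6 and O6-H6 change together, and at the transition state, O9-H6 and O6-H6 are about equally far along. Along the path the bonds change in one stage.

The bond to look at now is C8-O6. The point at 96% of the stretch of the path in which the bonds change has an electronic energy at B3LYP-D3(BJ)/def2-SVP in the gas phase of 6.9 kcal/mol below the complex of the two partners, with 1.47 Å for C8-O6 (bond order 0.87), 0.98 Å for O9-H6 (0.81), 1.89 Å for O6-H6 (0.06). The point at 96% of that stretch is not the path's end: its energy stands 6.0 kcal/mol above the minimum at the product end of the path. The path has a -12.9 kcal/mol reaction energy in electronic energy between the minima at the two ends of the path at B3LYP-D3(BJ)/def2-SVP in the gas phase.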